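How high is the barrier for this chain to close into a ring, and how much does that height depend on the level of theory?

Let us begin with the bonds, which we can read straight from the drawing: `Cl[C:3](/[CH:7]=[CH:4]\[CH:11]=[CH:9]/[CH:2]=[CH2:8])=[CH2:6]>>Cl/[C:3]1=[CH:7]/[CH:4]=[CH:11]\[CH:9]=[CH:2]/[CH2:8][CH2:6]1`. C8-C6 forms, and this is the new bond between the two methylene ends of the chain. No bond breaks. Walk along the carbon chain in the order C6, C3, C7, C4, C11, C9, C2, C8. C3-C6, C4-C7, C9-C11 and C8-C2 each drop to a single bond, whereas C7-C3, C11-C4 and C2-C9 each rise to a double bond. The chlorine stays on C3. The product, as drawn, is a ring of eight carbons.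

As drawn, from left to right, this step is an 8 pi electrocyclic ring closure of an octatetraene.

The barrier is counted from the lowest conformer of the tetraene; the reactant end of the computed path is a coiled form of the chain that lies above that conformer, so a height counted from that end is smaller and is not the barrier of the reaction.

Before any height, we need to fix what the numbers mean: the level is B3LYP-D3(BJ)/def2-SVP in the gas phase, the energies are given in electronic energy and a barrier is counted from the reactant at its lowest located minimum, unless something else is named. The saddle point and the minima on both sides were optimised at B3LYP-D3(BJ)/def2-SVP, and each of the other levels is a single point on those geometries. That leaves two open questions for you. What does going from the geometry's own level to each of the other levels do to the barrier? And what height does each level then give?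

Let us take the shifts one level at a time, in a fixed order. Begin with the level that differs in its basis set alone: with B3LYP-D3(BJ)/def2-SVP as the reference, B3LYP-D3(BJ)/def2-TZVP//B3LYP-D3(BJ)/def2-SVP moves the barrier, counted from the reactant at its lowest located minimum, by no more than 0.4 kcal/mol, in electronic energy in the gas phase: the two values count as about the same. Now go to the second level: with B3LYP-D3(BJ)/def2-SVP as the reference, M06-2X/6-311+G(d,p)//B3LYP-D3(BJ)/def2-SVP gives a barrier, counted from the reactant at its lowest located minimum, that is 1.1 kcal/mol higher, in electronic energy in the gas phase. At the third level, with B3LYP-D3(BJ)/def2-SVP as the reference, PBE0-D3(BJ)/def2-TZVP//B3LYP-D3(BJ)/def2-SVP moves the barrier, counted from the reactant at its lowest located minimum, by no more than 0.5 kcal/mol, in electronic energy in the gas phase: the two values count as about the same. At the fourth level, with B3LYP-D3(BJ)/def2-SVP as the reference, ωB97M-V/def2-TZVP//B3LYP-D3(BJ)/def2-SVP gives a barrier, counted from the reactant at its lowest located minimum, that is 2.6 kcal/mol higher, in electronic energy in the gas phase. The fifth level closes the round: with B3LYP-D3(BJ)/def2-SVP as the reference, ωB97X-D/6-311+G(d,p)//B3LYP-D3(BJ)/def2-SVP moves the barrier, counted from the reactant at its lowest located minimum, by no more than 1.0 kcal/mol, in electronic energy in the gas phase: the two values count as about the same.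

With the shifts in hand, you can now ask for the heights themselves, in that same order. Level after level on the same structures (the saddle point and the minima on both sides, from B3LYP-D3(BJ)/def2-SVP), the barrier in electronic energy above the reactant at its lowest located minimum in the gas phase reads 9.4 kcal/mol at B3LYP-D3(BJ)/def2-SVP, 9.8 kcal/mol at B3LYP-D3(BJ)/def2-TZVP, 10.5 kcal/mol at M06-2X/6-311+G(d,p), 8.9 kcal/mol at PBE0-D3(BJ)/def2-TZVP, 12.0 kcal/mol at ωB97M-V/def2-TZVP and 10.4 kcal/mol at ωB97X-D/6-311+G(d,p).

Now look at the other end of the step. Where does the ring of eight carbons lie against the open chain at each level? We keep the same order and start from the geometry's own level. The ring comes out with a reaction energy of -16.3 kcal/mol in electronic energy between the reactant and the product, each at its lowest located minimum at B3LYP-D3(BJ)/def2-SVP in the gas phase. The next entry is a reaction energy of -13.4 kcal/mol in electronic energy between the reactant and the product, each at its lowest located minimum at B3LYP-D3(BJ)/def2-TZVP//B3LYP-D3(BJ)/def2-SVP in the gas phase. Then comes a reaction energy of -19.5 kcal/mol in electronic energy between the reactant and the product, each at its lowest located minimum at M06-2X/6-311+G(d,p)//B3LYP-D3(BJ)/def2-SVP in the gas phase. After that stands a reaction energy of -19.5 kcal/mol in electronic energy between the reactant and the product, each at its lowest located minimum at PBE0-D3(BJ)/def2-TZVP//B3LYP-D3(BJ)/def2-SVP in the gas phase. The fifth entry is a reaction energy of -19.7 kcal/mol in electronic energy between the reactant and the product, each at its lowest located minimum at ωB97M-V/def2-TZVP//B3LYP-D3(BJ)/def2-SVP in the gas phase. And the sixth level gives a reaction energy of -20.5 kcal/mol in electronic energy between the reactant and the product, each at its lowest located minimum at ωB97X-D/6-311+G(d,p)//B3LYP-D3(BJ)/def2-SVP in the gas phase.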